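Start with what the forecaster could see, and what it could not. It had the two structures, the list of bonds that change, the level, the medium and the question. It had no number from the calculation, and neither do you yet. So read the structures as it did:

`C[C:9]1=[N:4][NH:6][CH:1]([C:8](C)(C)C)O1>>C[C@@:9]1([C:8](C)(C)C)O[CH-:1][NH+:6]=[N:4]1`

What do you find there? Both structures hold a five-membered ring made of C9, N4, N6, C1 and the ring oxygen. On the left, C9 carries a methyl group and a double bond to N4, N6 carries a hydrogen, and C1 carries a hydrogen and the tert-butyl group, bonded through C8. On the right, C9 carries the methyl group and the tert-butyl group, and the drawing puts a minus charge on C1 and a plus charge on N6. C8-C1 breaks, C8-C9 forms, C9-N4 drops to a single bond, and N4-N6 rises to a double bond. C1 and C9 are both bonded to the ring oxygen, so the tert-butyl group moves between two ring carbons joined through that one atom.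

How does one reason from here with no computer at hand? The forecaster pictured the tert-butyl group travelling over the oxygen as a quasi-cationic fragment. It reasoned that the electron pair of the breaking bond would stay on C1. The forecaster argued that the product would be considerably less stable than the neutral reactant, so the transition state should lie toward the product. It expected a late transition state. The forecaster thought the bridge over the oxygen and the loss of the carbon-nitrogen double bond would be costly. It reasoned that the tert-butyl group would be the best migrating group for a cation-like shift and would keep the barrier in bounds. It guessed one figure for that barrier. The forecaster expected C8-C9 and C8-C1 to be stretched beyond normal single-bond lengths, with C8-C9 somewhat shorter, and it guessed a length for each.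

Now you may open the calculation. One convention comes with it: unless something else is named, an energy here is an electronic energy at B3LYP-D3(BJ)/def2-SVP in the gas phase, and a barrier is counted from the minimum at the reactant end of the path. Walk from one end of the path to the other and you meet a reaction energy in electronic energy between the minima at the two ends of the path at B3LYP-D3(BJ)/def2-SVP in the gas phase that comes to 32.4 kcal/mol.

How high is the pass between the two ends? One answer is a barrier in electronic energy above the minimum at the reactant end of the path at M06-2X/def2-TZVP//B3LYP-D3(BJ)/def2-SVP in the gas phase that comes to 86.1 kcal/mol. Another is a barrier in electronic energy above the minimum at the reactant end of the path at ωB97M-V/def2-TZVP//B3LYP-D3(BJ)/def2-SVP in the gas phase that comes to 86.5 kcal/mol. The figure we work with is a barrier in electronic energy above the minimum at the reactant end of the path at B3LYP-D3(BJ)/def2-SVP in the gas phase that comes to 78.9 kcal/mol. The blind forecast of 52.0 kcal/mol for the barrier in electronic energy above the minimum at the reactant end of the path at B3LYP-D3(BJ)/def2-SVP in the gas phase came out 26.9 kcal/mol too low.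

What does the top of that pass look like? The optimised structure there has a single imaginary frequency of 385i cm-1. Of the stretching of the two forming and breaking bonds in the imaginary mode, C8-C9 makes up 72%.

Take the breaking bond next. You begin with C8-C1 measuring 1.55 Å at the reactant end of the path and arrive at C8-C1 measuring 2.61 Å at the transition state. For this bond, the forecast of 2.30 Å for C8-C1 came out 0.31 Å too short.

And the forming bond? The product has C8-C9 measuring 1.56 Å at the product end of the path, and the optimised saddle point has C8-C9 measuring 2.44 Å at the transition state. The forecast of 2.20 Å for C8-C9 came out 0.24 Å too short. Set the two side by side: C8-C9 at the transition state, 2.44 Å, is shorter than C8-C1, 2.61 Å.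

Lengths alone leave one question open: how far has each bond come? For that you need one more convention: charges are IAO charges and bond orders are Wiberg bond orders in the IAO basis. The two partial bonds show a C8-C9 bond order of 0.30 at the transition state and a C8-C1 bond order of 0.30. In the ring, you read a C1-N6 bond order of 1.29 and a C9-N4 bond order of 1.46. C8-C9 has covered 32% of the way to its product bond order, and C8-C1 has covered 69% of the way to its product bond order. At the transition state, C8-C9 is less advanced than C8-C1. On average the two forming and breaking bonds stand at 51% of their change in bond order at the transition state, with a synchronicity of 0.63 at the transition state. Along the path the bonds change in one stage.

So where on the path does the saddle point stand? The blind forecast that the transition state would be late does not hold: this is a central transition state.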